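A: On seeing the structures, the thought goes straight to the two saturated ring carbons in `COC(OC)[C:6]1=[CH:11][CH2:1][CH:7]=[CH:4][CH2:5]1>>COC(OC)[c:6]1[cH:11][cH:1][cH:7][cH:4][cH:5]1.[H][H]`.

B: As drawn, from left to right, this step is a loss of dihydrogen from a cyclohexa-1,4-diene to an arene.

A: The ring has six members. C6 bears the acetal group with its two methoxy groups, and C5 stands next to it. C1 and C5 lie opposite each other in the ring, with H1 on C1 and H5 on C5. In the same step H1-H5 forms, and H1-C1 and C5-H5 break.

B: What did the forecaster picture from that?

A: The forecaster reasoned that the two hydrogens would leave in a single cyclic event. It pictured no intermediate on the way.

B: And the acetal group?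

A: The forecaster judged that the group would leave the barrier where the parent ring would put it. It argued that the group would neither conjugate strongly nor withdraw strongly.

B: What should make up the height of the barrier, then?

A: The forecaster thought that stretching two carbon-hydrogen bonds at once would be the costly part, and that the new bond would still be weak at that stage. It guessed a barrier from that cost.

B: And the geometry?

A: The forecaster expected H1-C1 to be stretched well beyond its normal length. It expected H1-H5 to be longer than in the free molecule but clearly bonding. The forecaster concluded that bond breaking and bond forming would stand at comparable stages, and that the transition state would be central.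

B: Now the calculation. What kind of stationary point does it find?

A: The optimised structure has a single imaginary frequency of 1447i cm-1, and the path has a single stage. H1-H5 makes up 48% of the stretching of the three forming and breaking bonds in the imaginary mode.

B: Take the distances next, starting with the bond to C1.

A: The calculation has H1-C1 at 1.11 Å at the reactant end of the path and then H1-C1 at 1.50 Å at the transition state. The forecast of 1.48 Å for H1-C1 is 0.02 Å shorter than the calculated value and counts as a hit.

B: And the other carbon, C5?

A: H1-C1 at the transition state, 1.50 Å, and C5-H5, 1.50 Å, are about the same.

B: What about the new bond?

A: The optimised structure has H1-H5 at 1.03 Å at the transition state; on this distance, the forecast of 1.02 Å for H1-H5 is 0.01 Å shorter than the calculated value and counts as a hit.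

B: How far have the bonds come?

A: By bond order is meant the Wiberg bond order in the IAO basis, by charge the IAO charge, at B3LYP-D3(BJ)/def2-SVP. For the two bonds to carbon, the bond order of H1-C1 at the transition state, 0.46, and that of C5-H5, 0.46, are about the same. The new bond carries an H1-H5 bond order of 0.42 at the transition state. Around C1 the ring has a C1-C11 bond order of 1.19 and a C1-C7 bond order of 1.19. Around C5 it has a C6-C5 bond order of 1.16 and a C5-C4 bond order of 1.20. The two drawn double bonds carry a C11-C6 bond order of 1.67 and a C4-C7 bond order of 1.70.

B: Put that as progress along each bond.

A: H1-C1 has made 50% of its change in bond order, and C5-H5 has made 50% of its change in bond order. H1-H5 has made 42% of its change in bond order. On average the three forming and breaking bonds stand at 48% of their change in bond order, and the calculation adds a synchronicity of 0.95 at the transition state. The blind forecast that the transition state would be central holds: the transition state is central.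

B: Now the energies, beginning with the convention.

A: Unless something else is named, an energy here is an electronic energy at ωB97M-V/def2-TZVP on geometries from B3LYP-D3(BJ)/def2-SVP in the gas phase, and a barrier is counted from the reactant at its lowest located minimum. Between the two sides of the equation the calculation gives a reaction energy of 1.7 kcal/mol in electronic energy between the separate, relaxed molecules of the two sides at ωB97M-V/def2-TZVP//B3LYP-D3(BJ)/def2-SVP in the gas phase.

B: Does a continuum medium move the barrier?

A: Going from the gas phase to the SMD (solvation model based on density) continuum model of acetonitrile at B3LYP-D3(BJ)/def2-SVP, in electronic energy, moves the barrier, counted from the reactant at its lowest located minimum, by 0.1 kcal/mol, which counts as about the same.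

B: And how high is the barrier across the methods?

A: The barrier in electronic energy above the reactant at its lowest located minimum in the gas phase, always with the saddle point and the minima on both sides as optimised at B3LYP-D3(BJ)/def2-SVP, comes to 46.5 kcal/mol at B3LYP-D3(BJ)/def2-SVP, 49.0 kcal/mol at B3LYP-D3(BJ)/6-31G(d), 50.6 kcal/mol at M06-2X/6-311+G(d,p), 51.6 kcal/mol at ωB97X-D/def2-TZVP and 49.9 kcal/mol at ωB97M-V/def2-TZVP. The blind forecast of 43.0 kcal/mol for the barrier in electronic energy above the reactant at its lowest located minimum at ωB97M-V/def2-TZVP//B3LYP-D3(BJ)/def2-SVP in the gas phase lies 6.9 kcal/mol under the calculated value.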